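How high is the barrier of the step `C1CCC(=[S:7])CC1.C[C@:2]1(C(F)(F)F)[O:4][O:3]1>>C1CCC(=[S:7]=[O:4])CC1.C[C:2](C(F)(F)F)=[O:3]`, and what do the changing bonds look like at its transition state?

On seeing the structures the forecaster reasoned that the soft thiocarbonyl sulfur S7 would attack O4 along the axis of the weak oxygen-oxygen bond. The forecaster argued that the oxygen-oxygen bond would be the leading coordinate and that O4-C2 should loosen only past the saddle point. It expected O4-C2 at the saddle point to stay close to a normal single bond. The forecaster reasoned that the trifluoromethyl group on C2 would make the three-membered ring a much stronger electrophile. It thought that the high-lying lone pair of S7 would help further, and the barrier was expected to be low. The forecaster judged that the step should be strongly exothermic because the carbonyl and the sulfine should both be very stable. It concluded that the transition state should be early, with a long, still-forming S7-O4 distance and a barely perturbed O4-C2 bond.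

The step drawn here, read from left to right, is an oxidation of a thiocarbonyl compound at sulfur to a sulfine by a dioxirane. Partner A is `[S:7]=C1CCCCC1`, which bears S7, and partner B is `C[C:2]1(C(F)(F)F)[O:4][O:3]1`, which bears C2, O3 and O4. Read off the drawing, partner A has its carbon-sulfur double bond on a six-membered carbon ring, and partner B has a three-membered ring of C2, O3 and O4, with a methyl group and a trifluoromethyl group on C2. On the way to the products S7-O4 forms, O4-O3 breaks and O4-C2 breaks, while O3-C2 rises to a double bond. O4 ends on S7, and O3 stays on C2 as the carbonyl oxygen.

The geometry comes next. The saddle point carries a single imaginary frequency of 135i cm-1, and S7-O4 makes up 68% of the stretching of the three forming and breaking bonds in the imaginary mode. O4-O3 makes up 31% of the stretching of the three forming and breaking bonds in the imaginary mode. Now the three bonds, one at a time. The sulfine has S7-O4 at 1.52 Å at the product end of the path, and the optimised saddle point has S7-O4 at 2.42 Å at the transition state. The forecast of 2.15 Å for S7-O4 came out 0.27 Å too short. For the oxygen-oxygen bond the calculation has O4-O3 at 1.52 Å at the reactant end of the path and then O4-O3 at 1.74 Å at the transition state. The carbon-oxygen bond to the departing oxygen O4 runs from O4-C2 at 1.38 Å at the reactant end of the path to O4-C2 at 1.39 Å at the transition state. The forecast of 1.47 Å for O4-C2 came out 0.08 Å too long, which counts as a hit.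

Bond orders say how far each bond has come. Charges are IAO charges and bond orders are Wiberg bond orders in the IAO basis, at B3LYP-D3(BJ)/def2-SVP. The saddle point shows a bond order of 0.28 for S7-O4 at the transition state, a bond order of 0.66 for O4-O3 and a bond order of 0.93 for O4-C2. The fourth bond, O3-C2, stands at a bond order of 1.01 for O3-C2. In terms of progress, S7-O4 has covered 22% of the way to its product bond order, O4-O3 has covered 30% of the way to its product bond order and O4-C2 has covered 1% of the way to its product bond order. The three forming and breaking bonds have made 18% of their change in bond order on average. The blind forecast that the transition state would be early holds: this is an early transition state.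

Now the two partners at that point. Partner A has given up 0.29 e of charge at the transition state. S7 carries -0.09 e on S7 at the reactant end of the path and then 0.11 e on S7 at the transition state. On the orbital side, the gap from the HOMO of partner B to the LUMO of partner A at B3LYP-D3(BJ)/def2-SVP, 6.4 eV, is larger than the gap from the HOMO of partner A to the LUMO of partner B at B3LYP-D3(BJ)/def2-SVP, 4.3 eV.

For the energies, the level is ωB97X-D/def2-TZVP//B3LYP-D3(BJ)/def2-SVP in the gas phase, the energies are given in electronic energy and a barrier is counted from the separated molecules, unless something else is named. The electronic distortion energy of partner B at B3LYP-D3(BJ)/def2-SVP in the gas phase, 11.6 kcal/mol, is larger than that of partner A, 0.2 kcal/mol. Against that distortion stands an electronic interaction energy of -18.8 kcal/mol between the two distorted partners at the transition state at B3LYP-D3(BJ)/def2-SVP in the gas phase. The whole step comes to a reaction energy of -58.9 kcal/mol between the separate, relaxed molecules of the two sides, in electronic energy at ωB97X-D/def2-TZVP//B3LYP-D3(BJ)/def2-SVP in the gas phase. That leaves the height of the barrier. On the geometries optimised at B3LYP-D3(BJ)/def2-SVP, the saddle point's and those of the minima on both sides, the barrier in electronic energy above the separated molecules in the gas phase comes to 5.3 kcal/mol at M06-2X/6-311+G(d,p), 2.6 kcal/mol at ωB97X-D/def2-SVP and 5.7 kcal/mol at ωB97X-D/def2-TZVP. The blind forecast of 7.0 kcal/mol for the barrier in electronic energy above the separated molecules at ωB97X-D/def2-TZVP//B3LYP-D3(BJ)/def2-SVP in the gas phase came out 1.3 kcal/mol too high, which counts as a hit.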